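A chemist handed this step sees only the drawing. The forecaster had the structures, the list of bonds that change, the level and the medium, and it had no computed number of any kind. The reaction as drawn is `C=[C:6]=[C:8]([C-:5]=[NH2+:7])[O:9]C>>C=[C:6]=[C:8]=[C:5]([O:9]C)[NH2:7]`. On the left, C8 carries the methoxy oxygen O9 and is doubly bonded to C6, which ends in a methylene group. C5 sits next to C8 and is drawn with a negative charge, doubly bonded to N7, which carries a positive charge and two hydrogens. On the right, O9 stands on C5 beside a neutral amino group, and a chain of double bonds runs from the methylene end through C6 and C8 to C5. So the methoxy group has moved from C8 to C5: C5-O9 forms and O9-C8 breaks. C5-N7 drops to a single bond and C5-C8 rises to a double bond.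

The forecaster reasoned that trading separated charges for a neutral product should make the step strongly downhill. It pictured O9 bridging C5 and C8 at the transition state. It judged the oxygen lone pairs poorly suited to such a bridge, so it expected the bridge to cost energy. It also reasoned that the push from C5 on a weakened O9-C8 bond should ease the step. The forecaster reasoned that a step this strongly downhill should have an early transition state. It expected O9-C8 to be only modestly stretched there, and it expected C5-O9 to be still long.

Now the calculation. For the energies that come next, barriers are counted from the minimum at the reactant end of the path; unless something else is named they are given in electronic energy, in the gas phase, at ωB97M-V/def2-TZVP//B3LYP-D3(BJ)/def2-SVP. The calculation gives a barrier in electronic energy above the minimum at the reactant end of the path at ωB97M-V/def2-TZVP//B3LYP-D3(BJ)/def2-SVP in the gas phase that comes to 58.8 kcal/mol. The blind forecast of 19.0 kcal/mol for the barrier in electronic energy above the minimum at the reactant end of the path at ωB97M-V/def2-TZVP//B3LYP-D3(BJ)/def2-SVP in the gas phase lies 39.8 kcal/mol under the calculated value. The step as a whole comes with a reaction energy in electronic energy between the minima at the two ends of the path at ωB97M-V/def2-TZVP//B3LYP-D3(BJ)/def2-SVP in the gas phase that comes to -29.7 kcal/mol. The path runs in one stage. The saddle point has a single imaginary frequency of 702i cm-1, and of the stretching of the two forming and breaking bonds in the imaginary mode, O9-C8 makes up 77%.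

Next, the geometry. The old bond starts with O9-C8 at 1.36 Å at the reactant end of the path, and the saddle point has O9-C8 at 1.88 Å at the transition state. The forecast of 1.55 Å for O9-C8 is 0.33 Å shorter than the calculated value. The new bond finishes with C5-O9 at 1.35 Å at the product end of the path, and the optimised saddle point has C5-O9 at 1.90 Å at the transition state. The forecast of 1.95 Å for C5-O9 is 0.05 Å longer than the calculated value and counts as a hit. C5-O9 at the transition state, 1.90 Å, and O9-C8, 1.88 Å, are about the same.

Lengths tell only part of what a chemist wants from this structure, and the bonding comes next. For these figures, bond orders are Wiberg bond orders in the IAO basis and charges are IAO charges, at B3LYP-D3(BJ)/def2-SVP. For the receiving carbon the charges are C5 with a charge of -0.17 e at the reactant end of the path and then C5 with a charge of 0.01 e at the transition state. For the migrating oxygen they are O9 with a charge of -0.33 e at the reactant end of the path and then O9 with a charge of -0.38 e at the transition state. The two bonds around the moving oxygen show C5-O9 with a bond order of 0.43 and O9-C8 with a bond order of 0.42. The carbon chain and the nitrogen show C5-N7 with a bond order of 1.42, C5-C8 with a bond order of 1.45 and C8-C6 with a bond order of 1.89. C5-O9 has made 38% of its change in bond order, while O9-C8 has made 64% of its change in bond order. On average the two forming and breaking bonds stand at 51% of their change in bond order, with a synchronicity of 0.74 at the transition state. The blind forecast that the transition state would be early does not hold: the saddle point is central.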